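`COC(=O)[c:8]1nc[cH:3][n:4][n:5]1.Br[C:9]#[CH:7]`

C8-C9 and C3-C7 have to form, and C8-N5 and N4-C3 have to break, in `COC(=O)[c:8]1nc[cH:3][n:4][n:5]1.Br[C:9]#[CH:7]>>COC(=O)[c:8]1nc[cH:3][cH:7][c:9]1Br.[N:4]#[N:5]`. The ring of `COC(=O)[c:8]1nc[cH:3][n:4][n:5]1` has six atoms, three of them nitrogen, and the ester group stands on C8. In `[CH:7]#[C:9]Br` the bromine stands on C9. In the drawn product, C8 and C9 are neighbours in a six-membered ring, so the ester group and the bromine stand on adjacent ring atoms, while N4 and N5 leave as dinitrogen.

As drawn, from left to right, this step is a Diels-Alder reaction of a triazine or pyridazine with an alkyne in which dinitrogen leaves in the same kinetic step. From the saddle point the path followed at this level leads down to the aromatic ring and dinitrogen and passes the bicyclic adduct's geometry without stopping at a minimum.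

What has to be known now? How high is the saddle point, what kind of energy measures that height, and from which zero is it counted? Before any height can be trusted, its convention has to be stated: the level is ωB97M-V/def2-TZVP//B3LYP-D3(BJ)/def2-SVP in the gas phase and the energies are given in electronic energy, unless something else is named; a barrier is counted from the separated molecules.

Which height, then? The calculation has a barrier of 23.7 kcal/mol at ωB97M-V/def2-TZVP//B3LYP-D3(BJ)/def2-SVP in the gas phase, in electronic energy, above the separated molecules. Electronic energy leaves the vibrations out, so what happens once they are counted? With zero-point energy, the count comes to a barrier of 24.2 kcal/mol at ωB97M-V/def2-TZVP//B3LYP-D3(BJ)/def2-SVP in the gas phase, in electronic energy with zero-point energy, above the separated molecules. The enthalpy of activation is the difference in enthalpy between the saddle point and the starting molecules. Enthalpy brings a barrier of 23.5 kcal/mol at ωB97M-V/def2-TZVP//B3LYP-D3(BJ)/def2-SVP in the gas phase, in enthalpy, above the separated molecules. A sceptic has to ask about free energy next. The harmonic treatment gives a barrier of 36.5 kcal/mol at ωB97M-V/def2-TZVP//B3LYP-D3(BJ)/def2-SVP in the gas phase, in free energy (harmonic, 1 atm), above the separated molecules. How much hangs on the handling of the low modes? The treatment after Grimme brings a barrier of 36.6 kcal/mol at ωB97M-V/def2-TZVP//B3LYP-D3(BJ)/def2-SVP in the gas phase, in free energy (low modes after Grimme, 1 atm), above the separated molecules. And the standard state? Next comes a barrier of 34.7 kcal/mol at ωB97M-V/def2-TZVP//B3LYP-D3(BJ)/def2-SVP in the gas phase, in free energy (low modes after Grimme, 1 M), above the separated molecules.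

What happens when the count begins from another starting point? The calculation then reports a barrier of 28.4 kcal/mol at ωB97M-V/def2-TZVP//B3LYP-D3(BJ)/def2-SVP in the gas phase, in electronic energy, above the complex of the two partners. In free energy, the same zero brings a barrier of 30.3 kcal/mol at ωB97M-V/def2-TZVP//B3LYP-D3(BJ)/def2-SVP in the gas phase, in free energy (low modes after Grimme, 1 atm), above the complex of the two partners. How far apart do the two zeros lie, and can that gap be taken at face value? Counted from the complex of the two partners the barrier in electronic energy at B3LYP-D3(BJ)/def2-SVP in the gas phase is 6.5 kcal/mol higher than counted from the separated molecules. One caution: in a basis of this size each partner borrows the other's basis functions once the two are close, which lowers the complex and the transition state by a few kcal/mol against the separated molecules (basis-set superposition).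

Where does the step lead? The step ends with a -104.9 kcal/mol reaction energy at ωB97M-V/def2-TZVP//B3LYP-D3(BJ)/def2-SVP in the gas phase, in electronic energy, between the minima at the two ends of the path. Its companion figure is a -101.8 kcal/mol reaction energy at B3LYP-D3(BJ)/def2-SVP in the gas phase, in electronic energy, between the minima at the two ends of the path.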